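Both reactions start from a three-membered ring of one carbon and two nitrogens, joined to each other by a double bond. In both, the ring carbon also carries an isopropoxy group and a chain. The methoxymethyl member is drawn as `COCC[C:9]1([O:8]C(C)C)[N:2]=[N:7]1>>COCC[C:9][O:8]C(C)C.[N:2]#[N:7]`. Reading the labels, C9 is bonded to N2, N7, O8 and the chain. C9-N2 and C9-N7 both break, N2 and N7 leave as dinitrogen, and C9 remains with its bonds to O8 and to the chain.

One thing differs: the end of that chain. Two methylene groups lead away from C9, and the second of them carries a methoxy group in the methoxymethyl member and a cyano group in the cyanomethyl member, whose reactant is `CC(C)[O:8][C:9]1(CCC#N)[N:2]=[N:7]1`. The change therefore sits away from the reacting atoms, on neither C9 nor a direct neighbour of C9, and the ring, O8 and the isopropyl group are untouched.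

What does a change at that distance do to the barrier? Does the transition state of each member look different at C9? Which of the two breaking bonds has come further, and where does the step end?

Energies are given in electronic energy at ωB97M-V/def2-TZVP//B3LYP-D3(BJ)/def2-SVP in the gas phase and a barrier is counted from the reactant at its lowest located minimum, unless something else is named. Turning to the barrier, from the methoxymethyl member to the cyanomethyl member the barrier in electronic energy above the reactant at its lowest located minimum at ωB97M-V/def2-TZVP//B3LYP-D3(BJ)/def2-SVP in the gas phase goes down by 2.1 kcal/mol, from 31.6 kcal/mol to 29.5 kcal/mol.

The transition states come next, and the two bonds at C9 are the place to look. By bond order is meant the Wiberg bond order in the IAO basis, at B3LYP-D3(BJ)/def2-SVP. The optimised structures give two distances for each member, beginning with the methoxy-bearing chain: C9-N7 at the transition state of the methoxymethyl member, 2.01 Å, is longer than C9-N2, 1.71 Å. The cyano-bearing chain gives the matching pair: C9-N2 at the transition state of the cyanomethyl member, 1.70 Å, is shorter than C9-N7, 2.02 Å. For the progress of its bonds, the calculation states that at the transition state of the cyanomethyl member, C9-N7 is further along than C9-N2. Set side by side, the two members are about the same in the C9-N2 distance, the C9-N7 distance, the share of its change in bond order that C9-N2 has made and the share of its change in bond order that C9-N7 has made, all at the transition state. As for the position along the path, the transition state is early in both members.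

The step ends with dinitrogen set free and C9 attached to O8 and the chain, and the reaction energy in electronic energy between the separate, relaxed molecules of the two sides at ωB97M-V/def2-TZVP//B3LYP-D3(BJ)/def2-SVP in the gas phase for the cyanomethyl member, -2.5 kcal/mol, is lower than that for the methoxymethyl member, -0.9 kcal/mol. Last comes the pair of barriers from the method used for the structures: the barrier in electronic energy above the reactant at its lowest located minimum at B3LYP-D3(BJ)/def2-SVP in the gas phase for the cyanomethyl member, 27.0 kcal/mol, is lower than that for the methoxymethyl member, 30.2 kcal/mol.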